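A: Start with the groups on the reacting atoms: `C[N+:1](=[CH2:4])[CH-:2]/[CH:10]=[C:7](/c1ccc(Cl)cc1)[CH3:6]>>C[N:1]([CH3:4])/[CH:2]=[CH:10]\[C:7](c1ccc(Cl)cc1)=[CH2:6]`. On the left, H6 sits on C6, a methyl carbon attached to C7. C7 also carries a para-chlorophenyl group and is double-bonded to C10. C10 bears one hydrogen and is joined to C2, and C2 is joined to N1. N1 carries a methyl group and the methylene end, C4.

B: And which bonds must change to reach the right-hand side?

A: The H6-C6 bond breaks and the H6-C4 bond forms, so C4 ends up as a second methyl group on N1. In the same step C6-C7 rises to a double bond and C10-C2 rises to a double bond. C7-C10 drops to a single bond and N1-C4 drops to a single bond.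

B: What do we call it?

A: As drawn, from left to right, this step is a [1,6] shift of hydrogen from a methyl group, cis to the dipole on the far carbon of the vinyl group, to the methylene end of a vinyl azomethine ylide, giving an N-methyl-1-aminodiene.

B: Where do the structures come from?

A: The saddle point and the minima on both sides were optimised at B3LYP-D3(BJ)/def2-SVP. Every other level here is a single point on those geometries.

B: Two questions, then. How high is the barrier at each level, and how far does the number differ from one level to the next?

A: Begin with the level of the geometry. Unless something else is named, an energy here is an electronic energy at B3LYP-D3(BJ)/def2-SVP in the gas phase and a barrier is counted from the reactant at its lowest located minimum. For this hydrogen shift the calculation finds a 6.2 kcal/mol barrier at B3LYP-D3(BJ)/def2-SVP in the gas phase, in electronic energy, above the reactant at its lowest located minimum. Beside it stands a reaction energy of -18.3 kcal/mol at B3LYP-D3(BJ)/def2-SVP in the gas phase, in electronic energy, between the reactant and the product, each at its lowest located minimum.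

B: What remains with the dispersion term taken away?

A: That leaves an 8.0 kcal/mol barrier at B3LYP/def2-SVP//B3LYP-D3(BJ)/def2-SVP in the gas phase, in electronic energy, above the reactant at its lowest located minimum. The two ends of the step are then separated by a reaction energy of -14.6 kcal/mol at B3LYP/def2-SVP//B3LYP-D3(BJ)/def2-SVP in the gas phase, in electronic energy, between the reactant and the product, each at its lowest located minimum. At B3LYP-D3(BJ)/def2-SVP, in electronic energy, the D3(BJ) dispersion term lowers the barrier, counted from the reactant at its lowest located minimum, by 1.8 kcal/mol.

B: Now the other functionals, one after another. Which comes next?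

A: Next comes a 5.9 kcal/mol barrier at M06-2X/6-31G(d)//B3LYP-D3(BJ)/def2-SVP in the gas phase, in electronic energy, above the reactant at its lowest located minimum. With it goes a reaction energy of -23.4 kcal/mol at M06-2X/6-31G(d)//B3LYP-D3(BJ)/def2-SVP in the gas phase, in electronic energy, between the reactant and the product, each at its lowest located minimum. Set against B3LYP-D3(BJ)/def2-SVP, M06-2X/6-31G(d)//B3LYP-D3(BJ)/def2-SVP moves the barrier, counted from the reactant at its lowest located minimum, by 0.3 kcal/mol: the two values count as about the same; both barriers are in electronic energy in the gas phase.

B: And the level with the triple-zeta basis set and the dispersion term?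

A: Here the step has a 6.4 kcal/mol barrier at PBE0-D3(BJ)/def2-TZVP//B3LYP-D3(BJ)/def2-SVP in the gas phase, in electronic energy, above the reactant at its lowest located minimum. Its other figure is a reaction energy of -17.4 kcal/mol at PBE0-D3(BJ)/def2-TZVP//B3LYP-D3(BJ)/def2-SVP in the gas phase, in electronic energy, between the reactant and the product, each at its lowest located minimum. Set against B3LYP-D3(BJ)/def2-SVP, PBE0-D3(BJ)/def2-TZVP//B3LYP-D3(BJ)/def2-SVP moves the barrier, counted from the reactant at its lowest located minimum, by 0.2 kcal/mol: the two values count as about the same; both barriers are in electronic energy in the gas phase.

B: One pair remains, a single functional with two basis sets. What does the first of them give?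

A: The first of the pair gives a 4.8 kcal/mol barrier at ωB97X-D/def2-SVP//B3LYP-D3(BJ)/def2-SVP in the gas phase, in electronic energy, above the reactant at its lowest located minimum. It also gives a reaction energy of -23.5 kcal/mol at ωB97X-D/def2-SVP//B3LYP-D3(BJ)/def2-SVP in the gas phase, in electronic energy, between the reactant and the product, each at its lowest located minimum. Set against B3LYP-D3(BJ)/def2-SVP, ωB97X-D/def2-SVP//B3LYP-D3(BJ)/def2-SVP lowers the barrier, counted from the reactant at its lowest located minimum, by 1.4 kcal/mol; both barriers are in electronic energy in the gas phase.

B: And the second of the pair?

A: The second has a 7.2 kcal/mol barrier at ωB97X-D/def2-TZVP//B3LYP-D3(BJ)/def2-SVP in the gas phase, in electronic energy, above the reactant at its lowest located minimum. Its partner is a reaction energy of -22.2 kcal/mol at ωB97X-D/def2-TZVP//B3LYP-D3(BJ)/def2-SVP in the gas phase, in electronic energy, between the reactant and the product, each at its lowest located minimum.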